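`CN(C)[C:8](O)=[O:9].[NH2:4][CH:1]=[CH2:3]`

Notes to self on the addition of the enamine to the carbamic acid. Bonds to make: C8-C3 forms and O9-H4 forms. Bond to lose: N4-H4 breaks. The two starting molecules are `CN(C)[C:8](O)=[O:9]` and `[NH2:4][CH:1]=[CH2:3]`, and the product is `[H]/[N:4]=[CH:1]/[CH2:3][C:8](O)(N(C)C)[OH:9]`.

Reading the drawings. C3 is the terminal methylene carbon of the vinyl amine, and C8 is the carbonyl carbon that carries the hydroxyl group and the dimethylamino group. H4 starts on N4 and ends on O9. Around that, the drawn bonds shift: C1-C3 drops to a single bond, N4-C1 rises to a double bond, C8-O9 drops to a single bond. So the amine end turns into an imine, and C8 ends with four single bonds, two of them to hydroxyl groups. At the saddle point the reacting atoms form a ring of six atoms: C8, C3, C1, N4, H4, O9.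

Questions to keep open. How high is the barrier for this step? How far does that number depend on the level that is named with it? The saddle point and the minima on both sides were optimised once, at the geometry's own level; every other level is a single point on those structures.

Convention for everything below: the level is B3LYP-D3(BJ)/def2-SVP in the gas phase and the energies are given in electronic energy, unless something else is named; a barrier is counted from the separated molecules.

At the geometry's own level the calculation finds a 31.3 kcal/mol barrier in electronic energy above the separated molecules at B3LYP-D3(BJ)/def2-SVP in the gas phase.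

Next, the closest name on my list, evaluated on the same structures: this gives a 37.9 kcal/mol barrier in electronic energy above the separated molecules at B3LYP/def2-SVP//B3LYP-D3(BJ)/def2-SVP in the gas phase. As for the shift, set against B3LYP-D3(BJ)/def2-SVP, B3LYP/def2-SVP//B3LYP-D3(BJ)/def2-SVP raises the barrier, counted from the separated molecules, by 6.5 kcal/mol, both in electronic energy in the gas phase.

Then the two levels with the other basis set. One of them yields a 35.0 kcal/mol barrier in electronic energy above the separated molecules at M06-2X/def2-TZVP//B3LYP-D3(BJ)/def2-SVP in the gas phase. Against the reference, set against B3LYP-D3(BJ)/def2-SVP, M06-2X/def2-TZVP//B3LYP-D3(BJ)/def2-SVP raises the barrier, counted from the separated molecules, by 3.7 kcal/mol, both in electronic energy in the gas phase.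

For the remaining level the computed value is a 34.2 kcal/mol barrier in electronic energy above the separated molecules at ωB97M-V/def2-TZVP//B3LYP-D3(BJ)/def2-SVP in the gas phase. Here set against B3LYP-D3(BJ)/def2-SVP, ωB97M-V/def2-TZVP//B3LYP-D3(BJ)/def2-SVP raises the barrier, counted from the separated molecules, by 2.9 kcal/mol, both in electronic energy in the gas phase.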